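`N#Cc1cccc(-[n:6]2[n:3][n:1][c:7](-c3ccccc3)[n:8]2)c1`

Let us start with what the drawing gives us, before anyone reaches for an energy. The ring here is a tetrazole: five atoms, four of them nitrogen and one carbon. On the nitrogen N6 sits a benzene ring with a cyano group meta to the attachment. On the carbon C7 sits an unsubstituted phenyl group. N8 lies between N6 and C7 and carries no group of its own, and the same goes for the neighbouring pair N3 and N1. The step on our board is `N#Cc1cccc(-[n:6]2[n:3][n:1][c:7](-c3ccccc3)[n:8]2)c1>>N#Cc1cccc([N-:6][N+:8]#[C:7]c2ccccc2)c1.[N:3]#[N:1]`. Reading across, two bonds break, C7-N1 and N6-N3. N3 and N1 leave as a molecule of dinitrogen. The chain of N6, N8 and C7 remains, with an aryl group on each end, a formal negative charge on N6 and a formal positive charge on N8. The step drawn here, read from left to right, is a loss of dinitrogen from a 2,5-disubstituted tetrazole to a nitrile imine.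

What do we want to know about this step? How high is the saddle point between these two ends? From which point on the path do we start the count? And when the geometries stay as they are and only the level changes, what happens to the number?

We need a convention before we quote anything: what follows is electronic energy at ωB97M-V/def2-TZVP on geometries from B3LYP-D3(BJ)/def2-SVP in the gas phase wherever nothing else is named, with each barrier counted from the reactant at its lowest located minimum. For this tetrazole the calculation finds a 45.1 kcal/mol barrier in electronic energy above the reactant at its lowest located minimum at ωB97M-V/def2-TZVP//B3LYP-D3(BJ)/def2-SVP in the gas phase.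

The path also has a minimum of its own at the reactant end, and that gives us a second starting point. From that one we read a 45.0 kcal/mol barrier in electronic energy above the minimum at the reactant end of the path at ωB97M-V/def2-TZVP//B3LYP-D3(BJ)/def2-SVP in the gas phase.

Now we hold the structures still and change the level. With the saddle point and the minima on both sides kept as optimised at B3LYP-D3(BJ)/def2-SVP, the barrier in electronic energy above the reactant at its lowest located minimum in the gas phase comes to 36.8 kcal/mol at B3LYP-D3(BJ)/def2-SVP, 36.2 kcal/mol at B3LYP-D3(BJ)/6-31G(d), 45.4 kcal/mol at PBE0-D3(BJ)/def2-SVP, 44.7 kcal/mol at ωB97X-D/def2-TZVP and 45.1 kcal/mol at ωB97M-V/def2-TZVP. Let us take the shifts one at a time on the board. Set against B3LYP-D3(BJ)/def2-SVP, B3LYP-D3(BJ)/6-31G(d)//B3LYP-D3(BJ)/def2-SVP moves the barrier, counted from the reactant at its lowest located minimum, by 0.6 kcal/mol, which counts as about the same, both in electronic energy in the gas phase. Next, set against B3LYP-D3(BJ)/def2-SVP, PBE0-D3(BJ)/def2-SVP//B3LYP-D3(BJ)/def2-SVP raises the barrier, counted from the reactant at its lowest located minimum, by 8.5 kcal/mol, both in electronic energy in the gas phase. Then, set against B3LYP-D3(BJ)/def2-SVP, ωB97X-D/def2-TZVP//B3LYP-D3(BJ)/def2-SVP raises the barrier, counted from the reactant at its lowest located minimum, by 7.9 kcal/mol, both in electronic energy in the gas phase.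

Where does the step lead us? The step has a reaction energy in electronic energy between the minima at the two ends of the path at ωB97M-V/def2-TZVP//B3LYP-D3(BJ)/def2-SVP in the gas phase that comes to 17.8 kcal/mol. The calculation also reports a reaction energy in electronic energy between the minima at the two ends of the path at B3LYP-D3(BJ)/def2-SVP in the gas phase that comes to 15.7 kcal/mol.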